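What happens in the step `O=C1CC/[N+:1](=[CH:3]/C2CC2)[N-:8]1.C[N:7]=[CH2:9]>>C[N:7]1[N:8]2C(=O)CC[N:1]2[C@H:3](C2CC2)[CH2:9]1`: which bonds change, in what sequence, and how high is the barrier?

Start with the frontier orbitals of the two molecules, where partner A is `O=C1CC/[N+:1](=[CH:3]/C2CC2)[N-:8]1`, which bears N1, C3 and N8, and partner B is `[CH2:9]=[N:7]C`, which bears N7 and C9. Partner A has the HOMO of partner A at -5.7 eV at B3LYP-D3(BJ)/def2-SVP and the LUMO of partner A at -1.3 eV at B3LYP-D3(BJ)/def2-SVP. Partner B has the HOMO of partner B at -6.9 eV at B3LYP-D3(BJ)/def2-SVP and the LUMO of partner B at -0.3 eV at B3LYP-D3(BJ)/def2-SVP. Which pairing of these orbitals has the smaller gap? The gap from the HOMO of partner A to the LUMO of partner B at B3LYP-D3(BJ)/def2-SVP, 5.4 eV, and the gap from the HOMO of partner B to the LUMO of partner A at B3LYP-D3(BJ)/def2-SVP, 5.5 eV, are about the same.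

As drawn, from left to right, this step is a 1,3-dipolar cycloaddition of an azomethine imine to an imine. This way round is one of two ways in which these two partners could add; calculation alone does not settle which way such partners take in an experiment.

Now read the drawing. Partner A is a five-membered ring. C3, N1 and N8 form a chain of three atoms, with C3 and N8 at its ends. N1 carries the formal positive charge and N8 the formal negative one. C3 bears a hydrogen and the cyclopropyl group, and N8 is bonded to the carbonyl carbon. In partner B, N7 bears the methyl group and C9 is a methylene end. Two bonds form, C3-C9 and N8-N7. C3-N1 drops to a single bond, and C9-N7 drops to a single bond.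

For the bonding that comes next, the charges are IAO charges and the bond orders are of Wiberg's kind, in the IAO basis, at B3LYP-D3(BJ)/def2-SVP. Do both new bonds grow in one stage, or does an intermediate lie between? Which of them has come further at the transition state, and where does that point lie between reactant and product?

The optimised endo transition state has a single imaginary frequency of 406i cm-1 and C3-C9 at 1.85 Å and N8-N7 at 2.42 Å at the transition state. The new ring closes with a C3-C9 distance of 1.54 Å at the product end of the path and an N8-N7 distance of 1.41 Å. On the bonding side, the bond order of N8-N7 at the transition state, 0.26, is smaller than that of C3-C9, 0.58. C3-C9 stands at 60% of its change in bond order at the transition state, and N8-N7 stands at 26% of its change in bond order. Along the path C3-C9 changes before N8-N7. The two drawn double bonds stand at a bond order of 1.20 for C3-N1 at the transition state and a bond order of 1.43 for C9-N7. Along the path the bonds change in one stage, and the transition state is central.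

Which partner gives electrons on the way up? Partner A has given up 0.09 e of charge at the transition state, and partner B has taken up 0.09 e of charge at the transition state.

What does it cost to bend each partner into shape? For the energies, the setting, unless another is named: electronic energy, B3LYP-D3(BJ)/def2-TZVP//B3LYP-D3(BJ)/def2-SVP, the gas phase, with a barrier measured from the separated molecules. In the distortion, the electronic distortion energy of partner A at B3LYP-D3(BJ)/def2-SVP in the gas phase, 22.5 kcal/mol, is larger than that of partner B, 17.2 kcal/mol. Against that cost stands an electronic interaction energy of -20.7 kcal/mol between the two distorted partners at the transition state at B3LYP-D3(BJ)/def2-SVP in the gas phase.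

How high is the barrier? The calculation gives a 23.9 kcal/mol barrier above the separated molecules, in electronic energy at B3LYP-D3(BJ)/def2-TZVP//B3LYP-D3(BJ)/def2-SVP in the gas phase. Where does the step end? The path closes with a reaction energy of -4.2 kcal/mol between the separate, relaxed molecules of the two sides, in electronic energy at B3LYP-D3(BJ)/def2-TZVP//B3LYP-D3(BJ)/def2-SVP in the gas phase. B3LYP-D3(BJ)/def2-TZVP puts this step's reaction energy too high: on the same geometries ωB97M-V/def2-TZVP gives -14.8 kcal/mol.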